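Let us begin with what is drawn on the board: `Fc1ccc([N:6]=[N+:2]=[N-:5])cc1.C[C:9]#[C:4]C(F)F>>C[c:9]1[n:6](-c2ccc(F)cc2)[n:2][n:5][c:4]1C(F)F`. The alkyne `C[C:9]#[C:4]C(F)F` carries a methyl group on C9 and a difluoromethyl group on C4. The azide `[N-:5]=[N+:2]=[N:6]c1ccc(F)cc1` carries its 4-fluorophenyl ring on N6, and its other end is the terminal nitrogen N5. Two bonds form, N6-C9 and N5-C4, and a ring of five atoms closes.

Now we change one thing. We replace the 4-fluorophenyl ring by a trimethylsilyl group, and the azide becomes `C[Si](C)(C)[N:6]=[N+:2]=[N-:5]`. The change sits directly on N6, one of the atoms that takes a new bond, and the alkyne stays as drawn.

What would we look for from the structures alone? The forecaster reasoned that conjugation with the ring would stabilize the aryl azide and would be partly lost on the way to the transition state. The para fluorine was also expected to pull electron density out of the azide. The forecaster thought that the trimethylsilyl group would push electron density onto the azide chain and would leave no conjugation to give up. It reasoned that this should make N5 more nucleophilic toward C4. The forecaster concluded that the trimethylsilyl member would have the lower barrier, and it guessed a gap as well.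

Here the level is ωB97M-V/def2-TZVP//B3LYP-D3(BJ)/def2-SVP in the gas phase, energies are told in electronic energy and a barrier is measured from the complex of the two partners, save where something else is named. The blind forecast that the trimethylsilyl member would have the lower barrier does not hold: the barrier in electronic energy above the complex of the two partners at ωB97M-V/def2-TZVP//B3LYP-D3(BJ)/def2-SVP in the gas phase for the trimethylsilyl member, 27.4 kcal/mol, is higher than that for the 4-fluorophenyl member, 24.0 kcal/mol. As for the size, the blind forecast of 2.5 kcal/mol for the gap by which the trimethylsilyl member would lie below the other, both barriers taken in electronic energy above the complex of the two partners at ωB97M-V/def2-TZVP//B3LYP-D3(BJ)/def2-SVP in the gas phase, came out 5.9 kcal/mol too large. Going from one member to the other on the board, the barrier in electronic energy above the complex of the two partners at ωB97M-V/def2-TZVP//B3LYP-D3(BJ)/def2-SVP in the gas phase of the 4-fluorophenyl member lies 3.4 kcal/mol below that of the trimethylsilyl member.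

Now we look at each member's transition state. A word on how we follow the bonds: the bond orders are of Wiberg's kind, in the IAO basis, at B3LYP-D3(BJ)/def2-SVP. The swapped group stands on N6. We ask about N6-C9 and its partner N5-C4 as a pair. At the transition state of the trimethylsilyl member, N5-C4 and N6-C9 are about equally far along, and N5-C4 and N6-C9 are about equally far along at the transition state of the 4-fluorophenyl member. Setting the two members side by side, the two members are about the same in the mean share of their change in bond order that the two forming bonds have made, the share of its change in bond order that N6-C9 has made and the share of its change in bond order that N5-C4 has made, all at the transition state. For the place of the saddle point on the path, the transition state is early in both members.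

How evenly do the two new bonds change in each member? The synchronicity at the transition state of the 4-fluorophenyl member, 0.90, is smaller than that at the transition state of the trimethylsilyl member, 0.97. And where does each path end, once the ring has closed? The reaction energy in electronic energy between the minima at the two ends of the path at ωB97M-V/def2-TZVP//B3LYP-D3(BJ)/def2-SVP in the gas phase for the trimethylsilyl member, -63.8 kcal/mol, is higher than that for the 4-fluorophenyl member, -69.4 kcal/mol.

One more pair of barriers goes on the board. The trimethylsilyl member has a 25.7 kcal/mol barrier in electronic energy above the complex of the two partners at B3LYP-D3(BJ)/def2-SVP in the gas phase for the trimethylsilyl member. The 4-fluorophenyl member has a 20.2 kcal/mol barrier in electronic energy above the complex of the two partners at B3LYP-D3(BJ)/def2-SVP in the gas phase for the 4-fluorophenyl member.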